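In `CC(C)[N@H+:9]([O-:3])[CH3:8]>>CC(C)[NH:9][O:3][CH3:8]`, the bond to be made is C8-O3 and the bond to be broken is C8-N9. The steps of one class all share one pattern of changing bonds between the same elements; in this step a carbon-oxygen bond forms and a carbon-nitrogen bond breaks; the members are steps that start from one molecule, taken from a public data set and computed anew. For the class it counts which bonds change and which of them share an atom, nothing else in the molecule; no member has more than 10 non-hydrogen atoms. The reactant is one molecule, neutral overall, with formal charges of opposite sign on two bonded atoms: N9 carries the positive charge and O3 the negative one. N9 is a four-connected nitrogen bearing O3, the methyl carbon C8, one hydrogen and an isopropyl group, attached through its methine carbon. These four substituents all differ, and the drawing gives N9 a defined configuration. O3 is bonded to N9 and to no other atom. C8 carries three hydrogens, and N9 is its one neighbour among the non-hydrogen atoms. The two changing bonds share C8, and the atoms at their far ends, N9 and O3, are neighbours in the reactant. C8-N9 breaks, and C8-O3 forms. The new bond gives the product a methoxy group on nitrogen: O3 now bears C8 and N9, N9 is a neutral three-connected nitrogen, and neither atom has a formal charge. Geometries from B3LYP-D3(BJ)/def2-SVP; on them electronic energies in the gas phase, barriers from the minimum at the reactant end of the path. Between B3LYP/def2-SVP and B3LYP-D3(BJ)/def2-SVP this step's barrier moves by +1.0 kcal/mol: from 60.2 kcal/mol to 61.2 kcal/mol. Over 145 steps of the class, computed alike, that change has a median of +0.8 kcal/mol; its middle eight tenths run from +0.2 kcal/mol to +1.2 kcal/mol: this step lies inside that span. For a next step of this class computed alike, add the class's median to its barrier at B3LYP/def2-SVP and allow 0.6 kcal/mol either way for the barrier at B3LYP-D3(BJ)/def2-SVP: of the steps counted, eight of ten or more bear that out. Two distances for this step: 1.0 kcal/mol between its barriers at B3LYP/def2-SVP and at B3LYP-D3(BJ)/def2-SVP as they stand, 0.2 kcal/mol once the median is added (61.0 kcal/mol): the latter is within the allowance. This step is one of the 145 steps counted.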